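`C[C:8]1(C)[C:6](=O)[O:4][C@H:2]1c1ncco1`

What happens to C8-C2 and O4-C6 in `C[C:8]1(C)[C:6](=O)[O:4][C@H:2]1c1ncco1>>C[C:8](C)=[C:6]=O.c1coc([CH:2]=[O:4])n1`?

The step drawn here, read from left to right, is a [2+2] cycloreversion of a beta-lactone to a ketene and a carbonyl compound.

Two bonds of the drawing have to break, C8-C2 and O4-C6, and no bond forms between atoms that were unbonded. These two are opposite sides of the four-membered ring of the reactant, which runs from C2 through O4, C6 and C8 back to C2. Of the other two sides, C8-C6 rises to a double bond, and C2-O4 rises to a double bond. In the reactant, C6 is the carbonyl carbon of the lactone, with a doubly bonded oxygen outside the ring. C8 carries two methyl groups. C2 carries one hydrogen and an oxazole ring, attached through the carbon between that ring's nitrogen and oxygen, and C2 is the one stereocentre drawn. The right side holds two molecules. The ketene is dimethyl-substituted at C8, and its chain of cumulated double bonds runs from C8 through C6 to oxygen. The other product is an aldehyde, with C2 as its carbonyl carbon and O4 as its carbonyl oxygen, and C2 bears no stereo mark there.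

Every barrier is taken from the reactant at its lowest located minimum; the barriers told here are electronic energies, all at B3LYP-D3(BJ)/def2-SVP; every structure stays as optimised in the gas phase; a solvent model changes the energy alone. In a conductor-like polarizable continuum model of acetonitrile this step's barrier is 55.6 kcal/mol; in the SMD (solvation model based on density) continuum model of acetonitrile it is 56.1 kcal/mol, and the shift is +0.5 kcal/mol. Looking at all 167 counted steps of this class, eight of ten shifts lie from +0.3 kcal/mol to +0.8 kcal/mol, around a median of +0.5 kcal/mol; this step belongs to those counted and lies within that span. Where a further step of this class comes in, add 0.5 kcal/mol to the value in the conductor-like model of acetonitrile, and the result estimates that step's barrier in the SMD model of acetonitrile, in most cases within 0.3 kcal/mol, the span's greatest distance from the median; the margin is on the shift alone, not on how true either model is; at 0.3 kcal/mol the margin is over half of the median's 0.5 kcal/mol: the rule says which way the barrier shifts rather than how far. For the step at hand, 55.6 kcal/mol plus 0.5 kcal/mol gives 56.1 kcal/mol, the very value computed in the SMD model of acetonitrile, to the tenth; without the 0.5 kcal/mol of the rule the gap is 0.5 kcal/mol.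

How often such an estimate holds was counted on some computed cases of the class; for further cases it may hold less often.

On the same geometries the more reliable ωB97M-V/def2-TZVP puts this step's gas-phase barrier 8.5 kcal/mol higher than B3LYP-D3(BJ)/def2-SVP does.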